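The bonds to be made and broken go by their atom labels, and they are read from the reaction as drawn: `CC[n:6]1[n:8][c:1](C2CC2)[o:2][c:5]1=O>>CC[N-:6][N+:8]#[C:1]C1CC1.O=[C:5]=[O:2]`. As drawn, from left to right, this step is a loss of carbon dioxide from a 1,3,4-oxadiazol-2(3H)-one to a nitrile imine. C1-O2 breaks, and N6-C5 breaks. The reactant `CC[n:6]1[n:8][c:1](C2CC2)[o:2][c:5]1=O` is a five-membered ring that runs N6, N8, C1, O2, C5 and back to N6. An ethyl group stands on N6, a cyclopropyl group stands on C1, and C5 carries a carbonyl oxygen outside the ring. The two breaks divide the ring into two pieces of unequal size: N6, N8 and C1, with their groups, make up `CC[N-:6][N+:8]#[C:1]C1CC1`, while C5, O2 and the carbonyl oxygen make up `O=[C:5]=[O:2]`. In the carbon dioxide, C5-O2 rises to a double bond. In the nitrile imine, C1-N8 is drawn as a triple bond. That molecule carries a formal positive charge on N8 and a formal negative charge on N6, and neither atom bears a formal charge in the reactant. C1 has N8 and a cyclopropyl carbon as its two neighbours in the nitrile imine. N6 has N8 and an ethyl carbon as its two neighbours.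
A barrier is counted from the reactant at its lowest located minimum; a solvent model enters by single points alone, on the geometries optimised in the gas phase; all barriers rest on electronic energies from B3LYP-D3(BJ)/def2-SVP. This step has a barrier of 51.9 kcal/mol in the gas phase and one of 48.9 kcal/mol in a conductor-like polarizable continuum model of toluene: the change of medium shifts the barrier by -3.0 kcal/mol. Taking the 111 counted steps of the class together, the median of the shifts is -2.1 kcal/mol, and -2.8 kcal/mol to -1.4 kcal/mol is the span of eight in ten; this step, itself counted, lies below that span. Should a further step of the class come up, the class's rule gives that step's barrier in the conductor-like model of toluene as the one in the gas phase less 2.1 kcal/mol; the margin on that is 0.7 kcal/mol, the span's greatest distance from the median; the margin is as wide as the shift scatters in the class and says nothing of a model's accuracy. Carried out on this step, the rule gives 51.9 kcal/mol less 2.1 kcal/mol, that is 49.8 kcal/mol, beside 48.9 kcal/mol computed in the conductor-like model of toluene; the two lie 0.9 kcal/mol apart, outside the margin; with nothing taken off the gap would be 3.0 kcal/mol.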